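`CC(C)/[CH:1]=[CH:2]/COC/[CH:3]=[CH:8]/[CH:4]=[CH2:7]`

Which bonds have to be made and broken among C1, C2, C3, C4, C7 and C8? Start from the drawing: `CC(C)/[CH:1]=[CH:2]/COC/[CH:3]=[CH:8]/[CH:4]=[CH2:7]>>CC(C)[C@@H:1]1[CH2:7][CH:4]=[CH:8][C@@H:3]2COC[C@H:2]21`. The step drawn here, read from left to right, is an intramolecular Diels-Alder reaction. Two new bonds are needed, C7-C1 and C3-C2. C1-C2 drops to a single bond, C8-C3 drops to a single bond and C7-C4 drops to a single bond, while C4-C8 rises to a double bond. Nothing is cut outright: every atom of the chain stays joined to its old neighbours, and reactant and product are isomers.

The reactant is a single open chain, an ether with a diene on one arm and an alkene on the other. On one side of the oxygen, a methylene links to C3, and C3, C8, C4 and C7 make up the diene, with C7 as its bare methylene end. On the other side of the oxygen, a second methylene links to C2, and C2 and C1 make up the other double bond, with an isopropyl group on C1. The tether from C2 to C3 is three atoms long: methylene, oxygen, methylene. C1-C2 is drawn with the isopropyl group and the tether on opposite sides of the double bond, and C8-C3 with C4 and the tether on opposite sides.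

The product has two rings sharing the C3-C2 bond: a six-membered carbon ring with C4-C8 as its one double bond, and a five-membered ring holding the oxygen. C1, with its isopropyl group, C2 and C3 are drawn as defined stereocentres, each bearing one hydrogen. On geometries from B3LYP-D3(BJ)/def2-SVP throughout: electronic energies in the gas phase, with barriers from the reactant at its lowest located minimum. This step's barrier is 25.2 kcal/mol at B3LYP-D3(BJ)/def2-SVP and 29.8 kcal/mol at ωB97M-V/def2-TZVP: it moves by +4.6 kcal/mol. Among the 329 steps of its class computed alike the median move is +5.0 kcal/mol; between +4.1 kcal/mol and +6.1 kcal/mol lie eight of ten: this step lies inside that span. Add the class's median to a barrier at B3LYP-D3(BJ)/def2-SVP: in eight of ten or more of these steps the sum lay within 1.1 kcal/mol of the barrier at ωB97M-V/def2-TZVP; on a next step of the class allow for as much. Held against this step: the sum, 30.2 kcal/mol, lies 0.4 kcal/mol from the barrier at ωB97M-V/def2-TZVP, 29.8 kcal/mol: inside the allowance.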